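Which groups sit on or next to the reacting atoms? In `CS(=O)(=O)[C:5]([CH:7]=[CH2:8])=[CH2:1]` the four reacting carbons run C1, C5, C7, C8 along a diene: two double bonds joined by one single bond. A methylsulfonyl group sits on C5, an inner carbon of that chain, and C7 beside it bears one hydrogen. The two ends, C1 and C8, are methylene carbons. In `O=[N+]([O-])[CH:4]=[CH2:6]` a nitro group sits on C4, and its partner in the double bond, C6, is a methylene end.

What does the reaction as drawn join? The whole change is `CS(=O)(=O)[C:5]([CH:7]=[CH2:8])=[CH2:1].O=[N+]([O-])[CH:4]=[CH2:6]>>CS(=O)(=O)[C:5]1=[CH:7][CH2:8][CH2:6][C@@H:4]([N+](=O)[O-])[CH2:1]1`. The step drawn here, read from left to right, is a Diels-Alder reaction.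

Which bonds are new? Two carbon-carbon bonds form. C8-C6 forms between two methylene ends. C1-C4 forms between the remaining methylene end of the diene and the carbon that bears the nitro group.

What becomes of the bonds already there? C5-C1 drops to a single bond. C8-C7 drops to a single bond. C6-C4 drops to a single bond as well. C7-C5 rises to a double bond.

What shape does the saddle point take? There the reacting atoms form a ring of six atoms, and the shape is endo.

What is new in the product? The product `CS(=O)(=O)[C:5]1=[CH:7][CH2:8][CH2:6][C@@H:4]([N+](=O)[O-])[CH2:1]1` holds a new carbon ring of six members. The methylsulfonyl group stays on C5, now an alkene carbon of that ring, and the nitro group stays on C4, now a stereocentre.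

Counted from the separated molecules: electronic energies, gas phase, geometries from B3LYP-D3(BJ)/def2-SVP throughout. At B3LYP-D3(BJ)/def2-SVP this step's barrier is 5.0 kcal/mol, at ωB97M-V/def2-TZVP 13.3 kcal/mol: a move by +8.3 kcal/mol. Of its class 3,831 steps are computed alike: for them that move has a median of +6.7 kcal/mol, and eight of ten lie between +4.2 kcal/mol and +8.0 kcal/mol: this step lies over the upper end of that span. The barrier at B3LYP-D3(BJ)/def2-SVP with the class's median added came within 2.5 kcal/mol of the barrier at ωB97M-V/def2-TZVP in eight of ten or more of these steps: allow for as much on a next step of the class. For this step too the sum came within the allowance: 11.7 kcal/mol, 1.6 kcal/mol from its barrier at ωB97M-V/def2-TZVP.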